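How far along its path does the saddle point of the step `C/[N:1]=[N+:4](\C)[N-:6]C.C[C:8]#[C:2]C(F)F>>C[N:1]1[N:4](C)[N:6](C)[C:2](C(F)F)=[C:8]1C` lie, and where does that stand among the steps of its class?

The bonds change in a ring of five reacting atoms at the saddle point: N1, N4 and N6 of one molecule, C2 and C8 of the other.

The first molecule is `C/[N:1]=[N+:4](\C)[N-:6]C`, an open chain of three nitrogen atoms. N1 is joined to N4 by a double bond, and N4 is joined to N6 by a single bond. The formal plus charge stands on the central atom N4, the formal minus charge on the end atom N6, and N1 carries no formal charge. Each of the three nitrogen atoms bears one methyl group.

The second molecule is `C[C:8]#[C:2]C(F)F`, with a triple bond between C8 and C2. Its two ends differ as drawn: C8 bears a methyl group, whereas C2 bears a difluoromethyl group, a carbon with two fluorine atoms and one hydrogen.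

The product is `C[N:1]1[N:4](C)[N:6](C)[C:2](C(F)F)=[C:8]1C`, and it carries no formal charges.

As drawn, from left to right, this step is a 1,3-dipolar cycloaddition of an azimine to an alkyne.

Two bonds form in this step, N1-C8 and N6-C2. Each end of the nitrogen chain thus finds its carbon: N1, the end that was doubly bonded, goes to the carbon with the methyl group, and N6, the end with the minus charge, goes to the carbon with the difluoromethyl group. The chain and the former triple bond are then joined at both ends, so a ring closes.

No bond breaks as drawn: every pair of atoms joined on the left stays joined on the right. N1-N4 drops to a single bond, and C8-C2 drops to a double bond, which stands in the ring of the product with its methyl and difluoromethyl groups still in place. N4 takes on no new partner and keeps its methyl group, and the formal charges on N4 and N6 are gone from the drawn product.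

At B3LYP-D3(BJ)/def2-SVP in the gas phase: electronic energies, counted from the complex of the two partners; a bond's progress is the share made of its change in Wiberg bond order between the path's two ends. 17.3 kcal/mol is the barrier, -44.6 kcal/mol the reaction energy. At the saddle point N1-C8 measures 2.15 Å (bond order 0.33) and N6-C2 measures 2.19 Å (bond order 0.30). On the mean the two forming bonds have come 30% of their way at the saddle point; the 158 steps of its class computed alike show a median of 30%, eight of ten between 28% and 32%: this step lies inside that span. Cut in two at their median reaction energy, -51.5 kcal/mol, these steps stand so: the more downhill half has its saddle points at a median of 29%, the other half at 30%: within a point of each other: in this class the two halves do not part; this step is of the less downhill half. Its class beside two others computed alike, in the order of their median reaction energies; each gives that median and the median of how far the bonds have come at the saddle points: this step's own class, 158 steps: -51.5 kcal/mol, 30%; 614 steps of the kind a hetero-Diels-Alder reaction of a diene with a heterodienophile: -15.4 kcal/mol, 43%; 34 steps of the kind a Nazarov cyclisation: -2.8 kcal/mol, 45%. In this step's class the bonds have come within 2 points of the class's median in eight of ten or more of the steps: so much to allow for on a next step of the class.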